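`[BH3-:5][NH3+:9].C[C:8](C)=[N:3]c1cccc(F)c1>>[BH2:5][NH2:9].C[CH:8](C)[NH:3]c1cccc(F)c1`

`[BH3-:5][NH3+:9].COC(=O)C[N:3]=[C:8](C)C>>[BH2:5][NH2:9].COC(=O)C[NH:3][CH:8](C)C`

The two reactions shown share their class: either one, taken from left to right as drawn, is a transfer of two hydrogens from an amine borane to an imine.

The single change between the two: the group on N3, a 3-fluorophenyl ring in the 3-fluorophenyl member and a (methoxycarbonyl)methyl chain in the (methoxycarbonyl)methyl member. Left-hand side of each: the amine borane, with H5 on B5, H9 on N9, a negative formal charge on B5 and a positive one on N9, beside the imine, where N3 is double-bonded to C8. Right-hand side of each: two uncharged molecules. One contains B5 and N9, with two hydrogens on each of these atoms. The other is a secondary amine, with the former H9 on N3 and the former H5 on C8.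

Same bond changes in both members. New on the right: H9-N3 and H5-C8. Gone: H9-N9 and B5-H5. C8-N3 drops to a single bond.

Now the varied group. On both sides it stands directly on N3, an atom whose bonds change, and its attaching atom is two bonds from C8. In the 3-fluorophenyl member, that attaching atom is a ring carbon, and the fluorine stands meta to it. In the (methoxycarbonyl)methyl member, it is a methylene carbon, and the ester group is bonded to that methylene.

Two reaction energies within 1.0 kcal/mol of each other are too close to call; otherwise the more negative one is named as the lower; structures are not part of the comparison: reactants and products are the gas-phase ones in both media; the four reaction energies are electronic energies, computed at B3LYP-D3(BJ)/def2-SVP; either member's reaction energy is a difference between the separate, relaxed molecules of the two sides: right-hand side less left-hand side.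

In the gas phase, -29.6 kcal/mol is computed as the reaction energy of the 3-fluorophenyl member, -27.9 kcal/mol as that of the (methoxycarbonyl)methyl member; the difference comes to 1.7 kcal/mol, and the lower value belongs to the 3-fluorophenyl member.

Taken in a conductor-like polarizable continuum model of acetonitrile, the reaction energy is -18.8 kcal/mol in the 3-fluorophenyl member's case and -16.1 kcal/mol in the (methoxycarbonyl)methyl member's: a difference of 2.7 kcal/mol, and the 3-fluorophenyl member lies lower.

On paper, the (methoxycarbonyl)methyl member's reaction forwards and the 3-fluorophenyl member's backwards add up to an exchange, whose energy is the (methoxycarbonyl)methyl member's reaction energy less the 3-fluorophenyl member's.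

Putting the conductor-like model of acetonitrile in place of the gas phase shifts the 3-fluorophenyl member's reaction energy by +10.8 kcal/mol and the (methoxycarbonyl)methyl member's by +11.8 kcal/mol: the difference goes from +1.7 kcal/mol to +2.7 kcal/mol, a change of 1.0 kcal/mol.

From 125 reactions of this class 151 pairs were formed and counted: by size, reaction energies shift by 10.8 kcal/mol in the median and differences change by 0.5 kcal/mol; eight in ten differences change by no more than 1.1 kcal/mol; of 95 pairs with a lower member in the gas phase, that member is still the lower in the conductor-like model of acetonitrile in 91, the other one in none, and the call is too close in 4; this pair is part of that count.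

For a pair of the class that was not counted, take the difference as it stands in the gas phase and use that value in the conductor-like model of acetonitrile: eight pairs out of ten stay within 1.1 kcal/mol; the ranking is kept in 91 of 95 ranked pairs; for a single reaction energy the median shift is 10.8 kcal/mol, two times the difference's 0.5 kcal/mol or more; the accuracy of the continuum model is not what these counts test.

Carried over unchanged, this pair's difference would be off by 1.0 kcal/mol, within the 1.1 kcal/mol allowed; in the gas phase as in the conductor-like model of acetonitrile, the lower reaction energy belongs to the 3-fluorophenyl member.

How often such an estimate holds was counted on some computed cases of the class; for further cases it may hold less often.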